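Notes to self: one azide, one cyclopropene, two ways to join them. As drawn, `C=CC[N:1]=[N+:5]=[N-:9]` is a chain of three nitrogens, N1, N5 and N9. N1 carries the allyl group, N5 sits in the middle with the formal plus charge, and N9 stands bare at the end with the formal minus charge. In `C[C:4]1=[CH:8]C1` the ring double bond runs between C4 and C8. C4 carries the methyl group, C8 carries one hydrogen, and both are joined to the methylene that is the third ring carbon.

Two new bonds have to form, one at each end of the azide, and either alkene carbon can go to either end. On the methyl-bearing carbon at substituted nitrogen path, `C=CC[N:1]=[N+:5]=[N-:9].C[C:4]1=[CH:8]C1>>C=CC[N:1]1[N:5]=[N:9][C@H:8]2C[C@@:4]12C`, N1-C4 and N9-C8 form, giving `C=CCN1N=N[C@H]2C[C@]21C`. On the methyl-bearing carbon at terminal nitrogen path, `C=CC[N:1]=[N+:5]=[N-:9].C[C:4]1=[CH:8]C1>>C=CC[N:1]1[N:5]=[N:9][C@:4]2(C)C[C@H:8]12`, N1-C8 and N9-C4 form, giving `C=CC[N:1]1[N:5]=[N:9][C@:4]2(C)C[C@H:8]12`. In both, C4-C8 drops to a single bond and N1-N5 drops to a single bond. Both transition states have the reacting atoms in a ring of five atoms.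

The forecaster reasoned that the alkene's filled orbital meeting the azide's empty orbital would govern the reaction. It reasoned that N9 would be the electron-poor end of the dipole and N1 the nucleophilic end. The forecaster expected the methyl group on C4 to push density onto C8. The larger lobe of the filled orbital should then sit on C8. C4 should carry developing positive charge the better of the two carbons. The natural match would pair C8 with N9 and C4 with N1. The forecaster argued that the allyl group on N1 could rotate out of the way. The forecaster expected that the methyl-bearing carbon at substituted nitrogen path would have the lower barrier.

Now the energies. Unless something else is named, an energy here is an electronic energy at ωB97M-V/def2-TZVP on geometries from B3LYP-D3(BJ)/def2-SVP in the gas phase, and a barrier is counted from the separated molecules. The blind forecast that the methyl-bearing carbon at substituted nitrogen path would have the lower barrier does not hold: the barrier in electronic energy above the separated molecules at ωB97M-V/def2-TZVP//B3LYP-D3(BJ)/def2-SVP in the gas phase on the methyl-bearing carbon at substituted nitrogen path, 15.7 kcal/mol, and that on the methyl-bearing carbon at terminal nitrogen path, 15.8 kcal/mol, are about the same.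

Back to the two saddle points, one at a time, starting with the pairing of C4 and N1. The optimised structure shows N1-C4 at 2.26 Å and N9-C8 at 2.25 Å at the transition state of the methyl-bearing carbon at substituted nitrogen path. Next, how far these bonds have come. Bond orders are Wiberg bond orders in the IAO basis, at B3LYP-D3(BJ)/def2-SVP. N1-C4 has made 24% of its change in bond order at the transition state of the methyl-bearing carbon at substituted nitrogen path, and N9-C8 has made 26% of its change in bond order.

Now the other pairing, C8 with N1. Its optimised saddle point has N1-C8 at 2.21 Å and N9-C4 at 2.27 Å at the transition state of the methyl-bearing carbon at terminal nitrogen path. N1-C8 has made 26% of its change in bond order, and N9-C4 has made 25% of its change in bond order.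

Setting the two barriers side by side, the barrier in electronic energy above the separated molecules at ωB97M-V/def2-TZVP//B3LYP-D3(BJ)/def2-SVP in the gas phase of the methyl-bearing carbon at terminal nitrogen path and that of the methyl-bearing carbon at substituted nitrogen path lie 0.1 kcal/mol apart, which counts as about the same. The methyl-bearing carbon at substituted nitrogen path and the methyl-bearing carbon at terminal nitrogen path lie too close to name a winner.

How even is each ring closure? N1-C4 at the transition state of the methyl-bearing carbon at substituted nitrogen path, 2.26 Å, and N9-C8, 2.25 Å, are about the same, and N9-C8 and N1-C4 are about equally far along at the transition state of the methyl-bearing carbon at substituted nitrogen path. For the other pairing, N1-C8 at the transition state of the methyl-bearing carbon at terminal nitrogen path, 2.21 Å, is shorter than N9-C4, 2.27 Å. In the same structure's bond orders, at the transition state of the methyl-bearing carbon at terminal nitrogen path, N1-C8 and N9-C4 are about equally far along.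

And where on the way to the products do these saddle points sit? The transition state is early in both paths.

Each product holds a five-membered ring with three nitrogens, fused to the three-membered carbon ring. What do the two ring closures come to overall? The reaction energy in electronic energy between the separate, relaxed molecules of the two sides at ωB97M-V/def2-TZVP//B3LYP-D3(BJ)/def2-SVP in the gas phase on the methyl-bearing carbon at substituted nitrogen path, -55.2 kcal/mol, and that on the methyl-bearing carbon at terminal nitrogen path, -55.6 kcal/mol, are about the same.

For comparison, one more pair of barriers: the barrier in electronic energy above the separated molecules at B3LYP-D3(BJ)/def2-SVP in the gas phase on the methyl-bearing carbon at substituted nitrogen path, 10.0 kcal/mol, and that on the methyl-bearing carbon at terminal nitrogen path, 10.2 kcal/mol, are about the same.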